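How high is the barrier of this step, and how long are the bonds to the moving hydrogens at the saddle point?

Let us take this patiently, beginning with what the forecaster could see. It had the structures, the bonds that change, the level and the medium. It had no number from the calculation. Here is the reaction as drawn: `c1(c(c2ccccc2s1)[C@@]([NH2+:2]CCC)([O-:1])OCC(F)(F)F)NC(=S)N1CCOCC1.c1[c:4]([nH:3]ccc1)=[O:7]>>FC(F)(F)CO[C@](c1c(sc2c1cccc2)NC(N1CCOCC1)=S)([NH:2]CCC)[OH:1].[c:4]1([OH:7])[n:3]cccc1`.

Read the left side with care. In the substrate, N2 bears H2 and a positive charge, O1 bears a negative charge, and both atoms stand on one carbon. The pyridone has H3 on N3 and O7 on C4. On the right, the former H2 stands on O7 and the former H3 stands on O1. The bonds O1-H3 and H2-O7 form, while N2-H2 and N3-H3 break. O7-C4 turns into a single bond.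

The drawing shows a proton relay via 2-pyridone which converts a zwitterionic tetrahedral adduct into the neutral form.

Now follow the forecast. The forecaster reasoned that the charged adduct would be a high-energy species in the gas phase. It expected O1 to remain a strong base and to hold H3 in a short, strong contact in the starting pair. The forecaster expected H2 to be strongly bound to O7 as well. It concluded that the barrier would be low, essentially the cost of shortening those contacts and moving the light atoms. The forecaster thought that the ring might need some reorganization, so the value should sit a little above the smallest plausible figure. For the transition state, the forecaster pictured H3 close to the centre between N3 and O1. It reasoned that the basicity of O1 would pull H3 along. The N3-H3 bond should be clearly stretched, and O1-H3 should be only slightly longer.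

Now we can turn to the calculation.

The source of both geometries and energies is OrbMol v2 (a neural network potential).

The zero is the minimum on the reactant side, in gas-phase electronic energy; in that minimum the molecules lie together as a single complex.

Take the energy question directly. The step has a barrier that comes to 6.2 kcal/mol, and the blind forecast of 3.5 kcal/mol for the barrier ended up 2.7 kcal/mol too low. For the balance of the whole step, the calculation returns a 0.0 kcal/mol reaction energy between the two end minima, with the products still together as one complex. Only one starting arrangement and conformer of the partners was followed.

Next come the geometries, beginning with the two bonds that break. The computation finds N2-H2 measuring 1.05 Å in the path's first minimum and N3-H3 at 1.03 Å at the path's start. For the two bonds that form, the structures show an O1-H3 separation of 1.00 Å at the end of the path and H2-O7 at 1.00 Å at the product end. Around H2, the saddle point has N2-H2 at 1.47 Å at the saddle and H2-O7 at 1.09 Å at the transition state.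

GFN2-xTB gave the bond orders, of Wiberg's kind.

Around H2, these numbers are a bond order of 0.24 for N2-H2 at the saddle point and a bond order of 0.61 for H2-O7. Around H3, they are a bond order of 0.62 for N3-H3 and a bond order of 0.26 for O1-H3. The carbonyl bond of the pyridone shows a bond order of 1.28 for O7-C4.

Now look at H3 itself. The calculation places it with O1-H3 measuring 1.40 Å in the transition structure; the forecast of 1.28 Å for O1-H3 was 0.12 Å too short. On the nitrogen side stands N3-H3 at 1.14 Å in the transition structure. The forecast of 1.25 Å for N3-H3 ended up 0.11 Å too long. The potential was trained to match ωB97M-V/def2-TZVPD. One shift fitted to DFT on related steps lowered the energy of the saddle point by three tenths of a kcal/mol. The electronic energies contain no zero-point energy, and a hydrogen moves in this step. The drawing leaves out a hydrogen bond from a hydrogen on nitrogen of the substrate to O1, present at all three points.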